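Look at this reaction with me: `FC(F)(F)/[CH:9]=[CH:5]/[CH:8]=[CH2:2].Fc1cc(F)cc(C[CH:1]=[O:6])c1>>Fc1cc(F)cc(C[C@H:1]2[C@@H:9](C(F)(F)F)[CH:5]=[CH:8][CH2:2][O:6]2)c1`. What sits on the reacting atoms? In the open chain, C9 carries the trifluoromethyl group and C2 is a bare methylene end, with C5 and C8 between them. In the aldehyde, C1 carries a methylene group that leads on to a benzene ring with two fluorine atoms, and O6 is the carbonyl oxygen. What has to happen? C9-C1 forms and C2-O6 forms, so a ring closes: count it in the product and you find six atoms, O6 among them. C5-C8 rises to a double bond, while C9-C5, C8-C2 and C1-O6 each drop to a single bond.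

As drawn, from left to right, this step is a hetero-Diels-Alder reaction of a diene with a heterodienophile.

The transition state is endo, and at this saddle point the reacting atoms form a ring of six atoms. The saddle point and the minima on both sides were optimised at B3LYP-D3(BJ)/def2-SVP, and every other level here is a single point on those geometries. How high is the barrier, and how far does its number differ from level to level? Here the level is B3LYP-D3(BJ)/def2-SVP in the gas phase, energies are told in electronic energy and a barrier is measured from the separated molecules, save where something else is named. The calculation puts the step at a 14.8 kcal/mol barrier above the separated molecules, in electronic energy at B3LYP-D3(BJ)/def2-SVP in the gas phase. For the whole reaction, you get a -27.0 kcal/mol reaction energy between the separate, relaxed molecules of the two sides, in electronic energy at B3LYP-D3(BJ)/def2-SVP in the gas phase.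

Which level comes next? Stay close to home and take away the dispersion term. That leaves a 27.8 kcal/mol barrier above the separated molecules, in electronic energy at B3LYP/def2-SVP//B3LYP-D3(BJ)/def2-SVP in the gas phase. For the reaction, you find a -17.5 kcal/mol reaction energy between the separate, relaxed molecules of the two sides, in electronic energy at B3LYP/def2-SVP//B3LYP-D3(BJ)/def2-SVP in the gas phase. At B3LYP-D3(BJ)/def2-SVP, in electronic energy, the D3(BJ) dispersion term lowers the barrier, counted from the separated molecules, by 13.0 kcal/mol.

Now keep the basis set and turn to another functional that carries the same dispersion term. Here you find a 13.4 kcal/mol barrier above the separated molecules, in electronic energy at PBE0-D3(BJ)/def2-SVP//B3LYP-D3(BJ)/def2-SVP in the gas phase. Beside it stands a -35.4 kcal/mol reaction energy between the separate, relaxed molecules of the two sides, in electronic energy at PBE0-D3(BJ)/def2-SVP//B3LYP-D3(BJ)/def2-SVP in the gas phase. In electronic energy in the gas phase, the change from B3LYP-D3(BJ)/def2-SVP to PBE0-D3(BJ)/def2-SVP//B3LYP-D3(BJ)/def2-SVP lowers the barrier, counted from the separated molecules, by 1.4 kcal/mol.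

With the basis set still unchanged, one more functional remains. It yields an 18.1 kcal/mol barrier above the separated molecules, in electronic energy at ωB97X-D/def2-SVP//B3LYP-D3(BJ)/def2-SVP in the gas phase. The reaction comes out with a -33.3 kcal/mol reaction energy between the separate, relaxed molecules of the two sides, in electronic energy at ωB97X-D/def2-SVP//B3LYP-D3(BJ)/def2-SVP in the gas phase. In electronic energy in the gas phase, the change from B3LYP-D3(BJ)/def2-SVP to ωB97X-D/def2-SVP//B3LYP-D3(BJ)/def2-SVP raises the barrier, counted from the separated molecules, by 3.3 kcal/mol.

The last level changes functional and basis set at once. What does it give? On those same geometries you see a 22.2 kcal/mol barrier above the separated molecules, in electronic energy at ωB97M-V/def2-TZVP//B3LYP-D3(BJ)/def2-SVP in the gas phase. For the reaction, you read off a -27.4 kcal/mol reaction energy between the separate, relaxed molecules of the two sides, in electronic energy at ωB97M-V/def2-TZVP//B3LYP-D3(BJ)/def2-SVP in the gas phase. In electronic energy in the gas phase, the change from B3LYP-D3(BJ)/def2-SVP to ωB97M-V/def2-TZVP//B3LYP-D3(BJ)/def2-SVP raises the barrier, counted from the separated molecules, by 7.4 kcal/mol.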